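The reactant `C[CH:5](C)[CH2:1][N:4]([CH3:3])N` carries three groups on N4: an amino group, the methyl carbon C3 and the methylene carbon C1. C1 is joined to C5, which bears two methyl groups. The step as drawn is `C[CH:5](C)[CH2:1][N:4](N)[CH3:3]>>N[N+:4](=[CH2:3])[CH2-:1].C[CH2:5]C`, and its products are `[CH2:3]=[N+:4]([CH2-:1])N` and `C[CH2:5]C`. C5-C1 breaks, C3-H3 breaks and C5-H3 forms, so H3 moves from C3 to C5 and the fragment around C5 leaves as propane. C3-N4 rises to a double bond in the drawn product, where N4 bears a formal positive charge and C1 a formal negative charge. The reacting atoms H3, C3, N4, C1 and C5 form a ring of five atoms at the transition state.

The forecaster reasoned that this ring would be tight and would cost a great deal. One would expect C1 to carry negative charge with no stabilizing group on cleavage of C5-C1. H3 should become transferable only after C5-C1 had stretched substantially. The forecaster judged that these costs would all fall on the barrier. The forecaster expected a late transition state with the look of the products. It expected C5-C1 cleavage to lead and the transfer of H3 to trail, in two stages through a single transition state.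

In the calculation, the level is B3LYP-D3(BJ)/def2-SVP in the gas phase and the energies are given in electronic energy, unless something else is named; a barrier is counted from the minimum at the reactant end of the path. Further, the bond orders are of Wiberg's kind, in the IAO basis. The path can now be followed from its reactant end. The atoms to watch are C5, C1, C3 and H3: 24% into the stretch of the path in which the bonds change, the electronic energy at B3LYP-D3(BJ)/def2-SVP in the gas phase stands at 54.2 kcal/mol above the minimum at the reactant end of the path; C5-H3 is 2.13 Å long (bond order 0.03), C5-C1 is 2.27 Å long (0.74), C3-H3 is 1.10 Å long (0.92).

Do the bonds change together or one after the other? The blind forecast that the path would run in two stages does not hold: along the path the bonds change in one stage. Bond by bond, C5-C1 is half changed at 64% of the stretch of the path in which the bonds change, and C3-H3 is half changed at 76% of that stretch. On the sequence of these two bonds, the blind forecast that C5-C1 would change before C3-H3 along the path has the numbers leaning its way: they put C5-C1 ahead, though not by enough on every measure for a firm call.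

How high is the saddle point? The calculation gives a barrier in electronic energy above the minimum at the reactant end of the path at ωB97M-V/def2-TZVP//B3LYP-D3(BJ)/def2-SVP in the gas phase that comes to 89.7 kcal/mol. Beside it stands a barrier in electronic energy above the minimum at the reactant end of the path at B3LYP-D3(BJ)/def2-SVP in the gas phase that comes to 81.0 kcal/mol. The blind forecast of 88.0 kcal/mol for the barrier in electronic energy above the minimum at the reactant end of the path at B3LYP-D3(BJ)/def2-SVP in the gas phase was 7.0 kcal/mol too high.

Where does the transition state lie? The transition state lies at 73% of the stretch of the path in which the bonds change. The blind forecast that the transition state would be late does not hold: judged by how far the bond changes have come at the transition state, 48% on average (under 40% early, over 60% late), the transition state is central; the per cent of the stretch says where it lies on the way, which is another measure. Attention now goes to C5-H3, C5-C1 and C3-H3: 73% into the stretch of the path in which the bonds change, the electronic energy at B3LYP-D3(BJ)/def2-SVP in the gas phase stands at 81.0 kcal/mol above the minimum at the reactant end of the path; C5-H3 is 1.53 Å long (bond order 0.37), C5-C1 is 2.70 Å long (0.34), C3-H3 is 1.29 Å long (0.58). At 73% of that stretch the path is not yet at its end: the energy there lies 37.1 kcal/mol above the minimum at the product end of the path. The step has a reaction energy in electronic energy between the minima at the two ends of the path at B3LYP-D3(BJ)/def2-SVP in the gas phase that comes to 43.9 kcal/mol.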